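`CC(=O)OC[CH:2]=[C:9](C)C.FC(F)(F)[C:3](=[O:8])[O:1][OH:6]>>CC(=O)OC[C@@H:2]1[C:9](C)(C)[O:6]1.FC(F)(F)[C:3]([OH:8])=[O:1]`

`COC(=O)[CH:2]=[C:9](C)C.FC(F)(F)[C:3](=[O:8])[O:1][OH:6]>>COC(=O)[C@H:2]1[C:9](C)(C)[O:6]1.FC(F)(F)[C:3]([OH:8])=[O:1]`

Taken from left to right as drawn, the one reaction is an epoxidation of an alkene by a peracid (the Prilezhaev reaction) and so is the other.

The acetoxymethyl member and the methoxycarbonyl member start from the same peracid and give the same trifluoroacetic acid, and in both the alkene carries two methyl groups on C9 and one hydrogen on C2. On the left-hand side of each stand that alkene, with its double bond C2-C9, and the peracid. On the right-hand side stand an epoxide and the acid. The bond changes are the same for both members. Three bonds are new: C2-O6 and C9-O6, which close a three-membered ring of C2, C9 and O6, and H6-O8. Two bonds are gone: O6-H6 and O6-O1. C2-C9 drops to a single bond, C3-O8 drops to a single bond, and O1-C3 rises to a double bond. O6 ends up in the epoxide, while O1 and O8 stay on C3 in the acid.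

The one group that changes sits on C2, an atom whose bonds change. In the acetoxymethyl member, the methylene carbon of the acetoxymethyl group is bonded to C2, and the acetate oxygen stands two bonds from C2. In the methoxycarbonyl member, the carbonyl carbon of the methoxycarbonyl group is bonded to C2. On the left-hand side the group stands on an alkene carbon, and on the right-hand side on a ring carbon of the epoxide.

A reaction energy is, for both members, the difference between the separate, relaxed molecules of the two sides, left-hand side subtracted from right-hand side; reactants and products keep their gas-phase structures, and the solvent model is applied to these in a single-point calculation; two reaction energies within 1.0 kcal/mol of each other are too close to call; otherwise the more negative one is named as the lower; the four reaction energies are electronic energies, computed at B3LYP-D3(BJ)/def2-SVP.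

In the gas phase the acetoxymethyl member shows a reaction energy of -53.6 kcal/mol, the methoxycarbonyl member one of -49.5 kcal/mol; the two differ by 4.1 kcal/mol, with the acetoxymethyl member the lower.

For the reaction energy in a conductor-like polarizable continuum model of toluene the calculation returns -55.7 kcal/mol for the acetoxymethyl member and -51.6 kcal/mol for the methoxycarbonyl member; the difference comes to 4.1 kcal/mol, and the lower value belongs to the acetoxymethyl member.

The methoxycarbonyl member's reaction energy less the acetoxymethyl member's equals the energy of an exchange on paper, in which the methoxycarbonyl member's reaction runs forwards and the acetoxymethyl member's backwards.

From the gas phase to the conductor-like model of toluene, -2.1 kcal/mol is the shift of the acetoxymethyl member's reaction energy and -2.1 kcal/mol that of the methoxycarbonyl member's: the difference stays at +4.1 kcal/mol, the same to the tenth.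

In this class, where 570 pairs of 412 reactions are counted, by size, reaction energies shift by 1.5 kcal/mol in the median and differences change by 0.2 kcal/mol; eight in ten differences change by no more than 0.5 kcal/mol; 314 pairs can be ranked in the gas phase, and in the conductor-like model of toluene the ranking is unchanged in 302, reversed in none and lost, as too close, in 12; this pair is part of that count.

For one more pair from the class, the difference in the gas phase is kept as the estimate in the conductor-like model of toluene, with 0.5 kcal/mol either way covering eight cases out of ten; in 302 of the 314 ranked pairs the lower member stays the same; for a single reaction energy the median shift is 1.5 kcal/mol, two times the difference's 0.2 kcal/mol or more; the counts compare one setting with the other and give no verdict on the continuum model.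

In this pair the difference is the same to the tenth at both settings, within the rule's 0.5 kcal/mol; the ranking is the same both times: the acetoxymethyl member lies lower in the gas phase and in the conductor-like model of toluene.

How often such an estimate holds was counted on some computed cases of the class; for further cases it may hold less often.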